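What can be read off the drawing of `C[C:7]1=[C:1](c2ccc(F)cc2)[CH2:5][S:3](=O)(=O)[CH2:8]1`? C7 carries a methyl group and C1 a fluorophenyl group. S3 carries two oxygens and stands between the methylene carbons C5 and C8. C5 is bonded to C1, C8 is bonded to C7, and the drawn double bond joins C1 and C7.

What has to change? The bonds C5-S3 and C8-S3 break, C5-C1 and C7-C8 rise to double bonds, and C1-C7 drops to a single bond.

As drawn, from left to right, this step is a cheletropic loss of sulfur dioxide from a 3-sulfolene to a diene.

What would someone with only these structures say? One would expect both bonds to sulfur to stretch at once and the new pi bonds to form late. The forecaster reasoned that the methyl and aryl groups would matter little for the barrier, since C7 and C1 would stay doubly bonded carbons throughout. The forecaster expected a barrier close to that of the unsubstituted parent. For the whole step the forecaster reasoned that the two carbon-sulfur sigma bonds lost would outweigh the one extra carbon-carbon pi bond. It expected the freed sulfur dioxide to compensate poorly and the gain in conjugation to stay small, so the step should be uphill in electronic energy.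

Before any figure means anything, its convention has to be fixed: what follows is electronic energy at ωB97M-V/def2-TZVP on geometries from B3LYP-D3(BJ)/def2-SVP in the gas phase wherever nothing else is named, with each barrier counted from the reactant at its lowest located minimum. How high is the saddle point, then? The calculation has a 35.2 kcal/mol barrier in electronic energy above the reactant at its lowest located minimum at ωB97M-V/def2-TZVP//B3LYP-D3(BJ)/def2-SVP in the gas phase. The blind forecast of 36.0 kcal/mol for the barrier in electronic energy above the reactant at its lowest located minimum at ωB97M-V/def2-TZVP//B3LYP-D3(BJ)/def2-SVP in the gas phase was 0.8 kcal/mol too high, which counts as a hit.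

And the cost of the step from end to end? The two sides stand apart by a 19.4 kcal/mol reaction energy in electronic energy between the separate, relaxed molecules of the two sides at ωB97M-V/def2-TZVP//B3LYP-D3(BJ)/def2-SVP in the gas phase. The blind forecast of 17.0 kcal/mol for the reaction energy in electronic energy between the separate, relaxed molecules of the two sides at ωB97M-V/def2-TZVP//B3LYP-D3(BJ)/def2-SVP in the gas phase was 2.4 kcal/mol too low.

Is bare electronic energy the quantity one wants, though? Counting zero-point energy, the same saddle point stands at a 33.2 kcal/mol barrier in electronic energy with zero-point energy above the reactant at its lowest located minimum at ωB97M-V/def2-TZVP//B3LYP-D3(BJ)/def2-SVP in the gas phase. Enthalpy comes next, with a 33.5 kcal/mol barrier in enthalpy above the reactant at its lowest located minimum at ωB97M-V/def2-TZVP//B3LYP-D3(BJ)/def2-SVP in the gas phase. The harmonic treatment then yields a 32.3 kcal/mol barrier in free energy (harmonic, 1 atm) above the reactant at its lowest located minimum at ωB97M-V/def2-TZVP//B3LYP-D3(BJ)/def2-SVP in the gas phase.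

What about the soft vibrations? The treatment of low modes after Grimme gives each vibration an entropy between that of a harmonic oscillator and that of a free rotor, closer to the rotor the softer the vibration, while zero-point energy and enthalpy stay harmonic. Here that treatment yields a 32.6 kcal/mol barrier in free energy (low modes after Grimme, 1 atm) above the reactant at its lowest located minimum at ωB97M-V/def2-TZVP//B3LYP-D3(BJ)/def2-SVP in the gas phase.

Does the standard state matter? With it changed, the harmonic treatment has a 32.3 kcal/mol barrier in free energy (harmonic, 1 M) above the reactant at its lowest located minimum at ωB97M-V/def2-TZVP//B3LYP-D3(BJ)/def2-SVP in the gas phase. The Grimme treatment has a 32.6 kcal/mol barrier in free energy (low modes after Grimme, 1 M) above the reactant at its lowest located minimum at ωB97M-V/def2-TZVP//B3LYP-D3(BJ)/def2-SVP in the gas phase.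

One question remains: what happens when only the level changes? Keeping the structures of the saddle point and of the minima on both sides as B3LYP-D3(BJ)/def2-SVP gave them, the barrier in electronic energy above the reactant at its lowest located minimum in the gas phase is 20.5 kcal/mol at B3LYP-D3(BJ)/def2-SVP, 24.8 kcal/mol at B3LYP/6-31G(d), 28.3 kcal/mol at PBE0-D3(BJ)/def2-SVP and 35.2 kcal/mol at ωB97M-V/def2-TZVP. Taken one at a time, in electronic energy in the gas phase, the change from B3LYP-D3(BJ)/def2-SVP to B3LYP/6-31G(d)//B3LYP-D3(BJ)/def2-SVP raises the barrier, counted from the reactant at its lowest located minimum, by 4.2 kcal/mol. Likewise, in electronic energy in the gas phase, the change from B3LYP-D3(BJ)/def2-SVP to PBE0-D3(BJ)/def2-SVP//B3LYP-D3(BJ)/def2-SVP raises the barrier, counted from the reactant at its lowest located minimum, by 7.8 kcal/mol.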